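I read the drawing: `c1coc(/[CH:3]=[CH:6]/[CH:9]=[CH2:4])c1.O=C1C=CC(=O)[CH:8]=[C:5]1Br>>O=C1C=CC(=O)[C@H:8]2[CH2:4][CH:9]=[CH:6][C@@H:3](c3ccco3)[C@@:5]12Br`.

I go to the reacting atoms. C3 carries a five-membered ring with one oxygen. C4 is a methylene end. C5 carries bromine and sits next to a ring carbonyl carbon. C8 carries a hydrogen and sits next to the other carbonyl carbon.

The step drawn here, read from left to right, is a Diels-Alder reaction.

Now I name the molecules: partner A is `[CH2:4]=[CH:9]/[CH:6]=[CH:3]/c1ccco1`, which bears C3, C4, C6 and C9, and partner B is `O=C1C=CC(=O)[C:5](Br)=[CH:8]1`, which bears C5 and C8.

Two bonds must form: C4-C8 and C3-C5. C9-C6 rises to a double bond. C4-C9 drops to a single bond. C6-C3 drops to a single bond. C8-C5 drops to a single bond. A six-membered ring closes through C3, C6, C9, C4, C8 and C5.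

So I have my questions. Do C4-C8 and C3-C5 form in step? Which partner gives electrons? What does the shape cost?

I fix my yardstick: bond orders are Wiberg bond orders in the IAO basis and charges are IAO charges, at B3LYP-D3(BJ)/def2-SVP.

I take the geometry. The transition state shows lengths of 1.98 Å for C4-C8 and 2.81 Å for C3-C5 at the transition state. The product end of the path has a C4-C8 distance of 1.53 Å at the product end of the path and a C3-C5 distance of 1.56 Å. The transition state is endo.

How far has each new bond come? I read C4-C8 with a bond order of 0.49 at the transition state and C3-C5 with a bond order of 0.12. C4-C8 stands at 48% of its change in bond order, and C3-C5 stands at 12% of its change in bond order.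

That settles my sequence: along the path C4-C8 changes before C3-C5. The path runs in two stages through a single transition state, with no minimum between them. Where does the saddle point lie? This is an early transition state.

Now electrons. Partner A has given up 0.30 e of charge at the transition state, and partner B has taken up 0.30 e of charge at the transition state.

I turn to energies. Unless the sentence names something else, read every energy as electronic energy at ωB97M-V/def2-TZVP on geometries from B3LYP-D3(BJ)/def2-SVP in the gas phase and every barrier as measured from the separated molecules.

What does bending each partner cost? The calculation gives 16.8 kcal/mol of electronic energy to distort partner A into its transition-state shape at B3LYP-D3(BJ)/def2-SVP in the gas phase. Partner B needs 10.7 kcal/mol of electronic energy to distort partner B into its transition-state shape at B3LYP-D3(BJ)/def2-SVP in the gas phase. The bent pair then meets with an electronic interaction energy of -27.3 kcal/mol between the two distorted partners at the transition state at B3LYP-D3(BJ)/def2-SVP in the gas phase.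

How high is the step? I arrive at a 9.6 kcal/mol barrier above the separated molecules, in electronic energy at ωB97M-V/def2-TZVP//B3LYP-D3(BJ)/def2-SVP in the gas phase.

Where does it end? It ends with a reaction energy that comes to -40.3 kcal/mol between the separate, relaxed molecules of the two sides, in electronic energy at ωB97M-V/def2-TZVP//B3LYP-D3(BJ)/def2-SVP in the gas phase.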